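Start with what sits on the reacting atoms. In the dipole `C[N-:4][N+:2]#[C:1]C(F)(F)F`, C1 carries a trifluoromethyl group and N4, the negatively charged end, carries a methyl group; N2 lies between them with the positive charge. In the alkene `C[C:3]([N+](=O)[O-])=[CH2:7]`, C3 bears both a methyl and a nitro group, while C7 is a plain methylene end. C1-C7 forms and N4-C3 forms, and the reacting atoms make a ring of five atoms at the transition state. The product `CN1N=C(C(F)(F)F)C[C@@]1(C)[N+](=O)[O-]` has a five-membered ring.

What would one expect of the energies from the drawings alone? The forecaster reasoned that the trifluoromethyl group pulls electron density out of the dipole and that the nitro group does the same to the alkene. It reasoned that two such partners would interact weakly through their frontier orbitals, so the climb should exceed that of a simple alkene. The forecaster thought the dipole reactive enough that the climb should still stay moderate. The substituents on C3 were expected to get in the way of the nitrogen-carbon bond and to add some cost. For the reaction energy the forecaster argued that two pi bonds are traded for two sigma bonds and that a charge-separated dipole becomes a neutral ring, so a large release was expected. It thought the quaternary carbon and the lost conjugation of the nitro group would trim that release somewhat.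

Now the numbers, and first their convention: barriers are counted from the separated molecules; unless something else is named they are given in electronic energy, in the gas phase, at ωB97M-V/def2-TZVP//B3LYP-D3(BJ)/def2-SVP. For this saddle point the calculation finds a barrier in electronic energy above the separated molecules at ωB97M-V/def2-TZVP//B3LYP-D3(BJ)/def2-SVP in the gas phase that comes to 0.9 kcal/mol. On the height of the climb, the blind forecast of 12.5 kcal/mol for the barrier in electronic energy above the separated molecules at ωB97M-V/def2-TZVP//B3LYP-D3(BJ)/def2-SVP in the gas phase was 11.6 kcal/mol too high. Across the whole step the computed result is a reaction energy in electronic energy between the separate, relaxed molecules of the two sides at ωB97M-V/def2-TZVP//B3LYP-D3(BJ)/def2-SVP in the gas phase that comes to -75.4 kcal/mol. The blind forecast of -51.0 kcal/mol for the reaction energy in electronic energy between the separate, relaxed molecules of the two sides at ωB97M-V/def2-TZVP//B3LYP-D3(BJ)/def2-SVP in the gas phase was 24.4 kcal/mol too high.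

The same saddle point can be quoted in other kinds of energy. Zero-point energy is the vibrational energy that a molecule keeps even in its lowest state. With it included comes a barrier in electronic energy with zero-point energy above the separated molecules at ωB97M-V/def2-TZVP//B3LYP-D3(BJ)/def2-SVP in the gas phase that comes to 1.8 kcal/mol. Next in line is a barrier in enthalpy above the separated molecules at ωB97M-V/def2-TZVP//B3LYP-D3(BJ)/def2-SVP in the gas phase that comes to 1.4 kcal/mol. The free energy is another matter: going from electronic energy to free energy (harmonic, 1 atm) at B3LYP-D3(BJ)/def2-SVP in the gas phase raises the barrier, counted from the separated molecules, by 15.4 kcal/mol. The optimised structures then yield a barrier in free energy (harmonic, 1 atm) above the separated molecules at ωB97M-V/def2-TZVP//B3LYP-D3(BJ)/def2-SVP in the gas phase that comes to 16.3 kcal/mol. Treating the low modes differently leads to a barrier in free energy (low modes after Grimme, 1 atm) above the separated molecules at ωB97M-V/def2-TZVP//B3LYP-D3(BJ)/def2-SVP in the gas phase that comes to 16.0 kcal/mol. With the other standard state as well, one has a barrier in free energy (low modes after Grimme, 1 M) above the separated molecules at ωB97M-V/def2-TZVP//B3LYP-D3(BJ)/def2-SVP in the gas phase that comes to 14.1 kcal/mol.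

Last, the level of theory: on the geometries optimised at B3LYP-D3(BJ)/def2-SVP, the saddle point's and those of the minima on both sides, the barrier in electronic energy above the separated molecules in the gas phase comes to -4.9 kcal/mol at B3LYP-D3(BJ)/def2-SVP, 2.9 kcal/mol at B3LYP/6-31G(d), -0.8 kcal/mol at B3LYP-D3(BJ)/def2-TZVP, 2.3 kcal/mol at ωB97X-D/def2-TZVP and 0.9 kcal/mol at ωB97M-V/def2-TZVP.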